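`C[Si](C)(C)[C@@H:1]1[C:7](=O)[CH:4]=[C:8]1c1ccoc1`

A trimethylsilyl group and a hydrogen sit on C1 and a furan ring sits on C8, joined through a ring carbon that is not bonded to oxygen, in the step drawn as `C[Si](C)(C)[C@@H:1]1[C:7](=O)[CH:4]=[C:8]1c1ccoc1>>C[Si](C)(C)/[CH:1]=[C:8](\c1ccoc1)[CH:4]=[C:7]=O`. As drawn, from left to right, this step is an electrocyclic ring opening of a cyclobutenone to a vinylketene. The reactant has a four-membered ring made up of carbon atoms alone. Within that ring, C7 is the carbonyl carbon, bonded to C1 and C4; C4 carries a hydrogen and is double-bonded to C8, and C8 is singly bonded to C1. C1 is a stereocentre as drawn, its four partners being the silicon, the hydrogen, C7 and C8. On the product side, C7-C1 breaks, and no bond forms between atoms that are unbonded in the reactant. C8-C1 rises to a double bond, C4-C8 drops to a single bond, and C7-C4 rises to a double bond. The product is an open chain, with C7 as the central carbon of the ketene unit, doubly bonded to C4 and to oxygen. C1 is no longer a stereocentre; the new double bond is drawn with the silyl group and the furan ring on the same side, and with the silyl group and C4 on opposite sides. One set of geometries, optimised at B3LYP-D3(BJ)/def2-SVP, serves both levels; the energies are electronic, in the gas phase; by reaction energy is meant the difference between the reactant and the product, each at its lowest located minimum. This step's reaction energy is 1.5 kcal/mol at M06-2X/def2-TZVP and 3.2 kcal/mol at ωB97M-V/def2-TZVP; that is a shift of +1.7 kcal/mol. Among the 919 steps counted for this class, the median shift is +2.5 kcal/mol, with eight of ten between +2.0 kcal/mol and +3.1 kcal/mol; among those counted, this step lies under that span. On a further step of the class, the reaction energy at ωB97M-V/def2-TZVP is estimated as the one at M06-2X/def2-TZVP plus 2.5 kcal/mol, give or take 0.6 kcal/mol, as far as that span reaches from the median; the margin tells how well the one level can stand in for the other in this class, not how accurate either is. This step by the rule: 1.5 kcal/mol plus 2.5 kcal/mol comes to 4.0 kcal/mol; the value computed at ωB97M-V/def2-TZVP is 3.2 kcal/mol; the two values lie 0.8 kcal/mol apart, outside the margin.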